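Let us start from what is drawn. The reactant is `[H]/N=C/C(N)=N/N`, and with the labels on it reads `[H]/N=[CH:2]/[C:3](=[N:8]/N)[NH2:1]`. C2 is an imine carbon: it carries H2, a double bond to an unlabelled nitrogen with its own hydrogen, and a single bond to C3. C3 in turn bears the amino group N1 and a double bond to N8, and N8 carries a further amino group. The product is `N=[C:2]=[C:3]([NH2:1])[NH:8]N`. There C2 is doubly bonded on both sides, to its nitrogen and to C3, and N8 has become a singly bonded nitrogen that holds the former H2.

So the bookkeeping is short. C2-H2 breaks. N8-H2 forms. The hydrogen travels from C2 past C3 to N8, and the reacting atoms C2, C3, N8 and H2 close a ring of four atoms at the transition state.

What would one say from the structures alone? The forecaster reasoned that a hydrogen bridging two atoms across such a small ring should be costly. It reasoned that exchanging a conjugated skeleton for a cumulated one should add to the cost, so the barrier was expected to be high. The forecaster judged that the transition state should look like the product side, so it expected a late position. The forecaster argued that the bond from carbon to hydrogen would have to stretch before the hydrogen could come close to the nitrogen, so the breaking was expected to run ahead of the forming. The forecaster pictured a single saddle, and it expected no pause along the way.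

Now we walk the path. Two conventions before any number goes on the board: what follows is electronic energy at B3LYP-D3(BJ)/def2-SVP in the gas phase wherever nothing else is named, with each barrier counted from the minimum at the reactant end of the path, and bond orders are Wiberg bond orders in the IAO basis and charges are IAO charges.

We begin at the reactant end of the stretch and look at where H2 stands between its two partners: at 3% of the stretch of the path in which the bonds change the electronic energy at B3LYP-D3(BJ)/def2-SVP in the gas phase is 23.2 kcal/mol above the minimum at the reactant end of the path, with N8-H2 at 1.88 Å (bond order 0.04), C2-H2 at 1.12 Å (0.86).

From here we keep our eyes on the same two distances and ask how high the top is. For the summit the calculation gives a barrier in electronic energy above the minimum at the reactant end of the path at B3LYP-D3(BJ)/def2-SVP in the gas phase that comes to 61.9 kcal/mol. A single point on the same geometry yields a barrier in electronic energy above the minimum at the reactant end of the path at ωB97M-V/def2-TZVP//B3LYP-D3(BJ)/def2-SVP in the gas phase that comes to 61.9 kcal/mol. On the height of the top, the blind forecast of 60.0 kcal/mol for the barrier in electronic energy above the minimum at the reactant end of the path at B3LYP-D3(BJ)/def2-SVP in the gas phase lies 1.9 kcal/mol under the calculated value and counts as a hit.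

Where does that top lie along the stretch? The transition state comes at 51% of the stretch of the path in which the bonds change. As to its position, the blind forecast that the transition state would be late holds: judged by how far the bond changes have come, the transition state is late.

Next question: which of the two bonds to H2 moves when? C2-H2 reaches half of its change at 43% of the stretch of the path in which the bonds change, and N8-H2 reaches half of its change at 45% of that stretch. Turning to the sequence: the blind forecast that C2-H2 would change before N8-H2 along the path does not hold: along the path C2-H2 and N8-H2 change together.

Past the summit we look at H2 once again, now on the product side of the board: at 78% of the stretch of the path in which the bonds change the electronic energy at B3LYP-D3(BJ)/def2-SVP in the gas phase is 55.9 kcal/mol above the minimum at the reactant end of the path, with N8-H2 at 1.05 Å (bond order 0.74), C2-H2 at 1.98 Å (0.12).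

What remains is the shape of the whole profile. The blind forecast that the path would run in one stage holds: the path has a single stage.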